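`C[C@H:7]1[CH:6]=[C:9](c2ccc([N+](=O)[O-])cc2)[CH2:2][S:3]1(=O)=O`

C7-S3 and C2-S3 are the two bonds that have to break, and nothing new has to join atoms that stand apart; C7-C6, C9-C2 and C6-C9 only change their order, as we see when we write the step on the board: `C[C@H:7]1[CH:6]=[C:9](c2ccc([N+](=O)[O-])cc2)[CH2:2][S:3]1(=O)=O>>C/[CH:7]=[CH:6]\[C:9](c1ccc([N+](=O)[O-])cc1)=[CH2:2].O=[S:3]=O`.

Let us read the left side slowly. It is a five-membered ring with one sulfur in it. Going round, we meet S3, C7, C6, C9, C2 and S3 again. S3 carries two oxygens, C7 carries the methyl group and one hydrogen, C9 carries the nitrophenyl group, and C2 is a methylene between C9 and S3. The double bond of the ring is drawn between C6 and C9.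

As drawn, from left to right, this step is a cheletropic loss of sulfur dioxide from a 3-sulfolene to a diene.

On the right side we find an open chain of four carbons, C7, C6, C9 and C2, with the methyl group still on C7 and the nitrophenyl group still on C9, and S3 stands apart with its two oxygens. Reading across the board, C7-C6 rises to a double bond, C9-C2 rises to a double bond, and C6-C9 drops to a single bond. The methyl group and the nitrophenyl group take part in no bond on our list.

That leaves us with what the drawings cannot tell. Two carbons let go of S3, and they are different carbons: one bears the methyl group, the other two hydrogens. How high is the top of the path? Where along the bond changes does it lie? And do C7-S3 and C2-S3 change together, or one after the other?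

We want energies now, and bond orders beside them. As we walk the path, let us keep in mind that unless something else is named, an energy here is an electronic energy at B3LYP-D3(BJ)/def2-SVP in the gas phase, and a barrier is counted from the minimum at the reactant end of the path. For the bonds we write up, the bond orders are of Wiberg's kind, in the IAO basis.

Let us stop on the climb and look at the two distances from S3, to C7 and to C2: at 26% of the stretch of the path in which the bonds change the electronic energy at B3LYP-D3(BJ)/def2-SVP in the gas phase is 18.3 kcal/mol above the minimum at the reactant end of the path, with C7-S3 at 2.20 Å (bond order 0.49), C2-S3 at 2.03 Å (0.59).

Now we want the top of the path, the saddle point. The transition state comes at 46% of the stretch of the path in which the bonds change. Judged by how far the bond changes have come, the transition state is central. The height of that saddle point is a 23.9 kcal/mol barrier in electronic energy above the minimum at the reactant end of the path at B3LYP-D3(BJ)/def2-SVP in the gas phase, and right beside it stands a 37.7 kcal/mol barrier in electronic energy above the minimum at the reactant end of the path at ωB97M-V/def2-TZVP//B3LYP-D3(BJ)/def2-SVP in the gas phase.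

We return to our question about the two bonds to S3. Along the path the bonds change in one stage. Taking each bond on its own, C7-S3 reaches half of its change at 38% of the stretch of the path in which the bonds change, and C2-S3 reaches half of its change at 46% of that stretch.

Next we cross to the other side of the saddle point and look once more at the same two distances from S3: at 99% of the stretch of the path in which the bonds change the electronic energy at B3LYP-D3(BJ)/def2-SVP in the gas phase is 10.6 kcal/mol above the minimum at the reactant end of the path, with C7-S3 at 3.02 Å (bond order 0.02), C2-S3 at 2.84 Å (0.06).

At 99% of that stretch the path is not yet at its end: the energy there lies 9.0 kcal/mol above the minimum at the product end of the path. The calculation gives a reaction energy of 1.6 kcal/mol in electronic energy between the minima at the two ends of the path at B3LYP-D3(BJ)/def2-SVP in the gas phase. On the same geometries the more reliable ωB97M-V/def2-TZVP gives this step a reaction energy of +13.8 kcal/mol.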